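Look at the pyridine ring on the left of this reaction and ask what sits at the reacting atoms: `C[Si](C)(C)Cc1cc[n:9][c:3]([N:2]=[N+:4]=[N-:1])c1>>C[Si](C)(C)Cc1cc[n:9]2[c:3](c1)[n:2][n:4][n:1]2`. The step drawn here, read from left to right, is an azide-tetrazole ring closure. You have N9 as the ring nitrogen, with no substituent of its own. What does C3, its neighbour in the ring, carry? An azide group, joined through N2. Walk out along that chain and you meet N4, with a formal positive charge, and then the end atom N1, with a formal negative charge. Where is the other substituent? A trimethylsilylmethyl group stands on the ring carbon opposite N9, and one unsubstituted ring carbon lies between that position and C3. Which bond must form? N9-N1 forms, joining the end of the azide chain to the ring nitrogen. What is new in the product? A five-membered ring of N9, C3, N2, N4 and N1, which shares N9 and C3 with the six-membered ring. N9 now bears three ring bonds, C3-N2 gains double-bond character, and the drawing carries no formal charges. Geometries from B3LYP-D3(BJ)/def2-SVP; on them electronic energies in the gas phase, barriers from the reactant at its lowest located minimum. This step's barrier is 23.3 kcal/mol at M06-2X/def2-TZVP and 19.9 kcal/mol at ωB97M-V/def2-TZVP: it moves by -3.4 kcal/mol. The moves of 430 steps computed alike in its class have the median -3.4 kcal/mol; between -3.6 kcal/mol and -2.9 kcal/mol fall eight of ten moves: this step lies inside that span. The ωB97M-V/def2-TZVP barrier of a next step computed alike is estimated from its M06-2X/def2-TZVP barrier by adding the class's median, and 0.5 kcal/mol is the allowance: for eight of ten or more of the counted steps the allowance was enough. With nothing added this step's barriers at M06-2X/def2-TZVP and at ωB97M-V/def2-TZVP lie 3.4 kcal/mol apart; the sum comes to 19.9 kcal/mol with the median, 0.0 kcal/mol away: within the allowance. This step is itself among the 430 steps counted.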